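Let us put the step on the board and read it slowly: `Cl/[CH:5]=[CH:1]/[CH:6]=[CH2:3].CC[C:8](C=O)=[CH2:9]>>CC[C@@:8]1(C=O)[C@H:5](Cl)[CH:1]=[CH:6][CH2:3][CH2:9]1`.

The forecaster thought at once that the two new bonds would not be equivalent. To see what that thought rests on, we need the names of the players. As drawn, from left to right, this step is a Diels-Alder reaction. Partner A is `[CH2:3]=[CH:6]/[CH:1]=[CH:5]/Cl`, which bears C1, C3, C5 and C6, and partner B is `[CH2:9]=[C:8](C=O)CC`, which bears C8 and C9.

Now we read the drawing. Partner A is a chain of four carbons, C3, C6, C1 and C5, with C3 as its unsubstituted end and the chlorine on C5. In partner B, C9 is a methylene end, and C8 carries the formyl group and the ethyl group. C3-C9 and C5-C8 are the new bonds, and they close a six-membered ring in which C8 becomes quaternary. On the way, C1-C5 drops to a single bond, C3-C6 drops to a single bond and C9-C8 drops to a single bond, while C6-C1 rises to a double bond.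

The forecaster reasoned that C3-C9 should form easily between two unsubstituted carbons. It expected C5-C8 to trail considerably, since the chlorine on C5 would get in the way of the ethyl and formyl groups on C8. The forecaster pictured C5-C8 as clearly the longer of the two contacts at the transition state. The forecaster reasoned that the formyl group should activate the double bond of partner B. It thought the ethyl group on C8 would raise the barrier, and it judged that the chlorine would give little activation. The forecaster concluded that the barrier should stand above that of the unsubstituted parent pair. The forecaster inferred that the bond lengths would stay distant from their final values at the saddle point. The forecaster concluded that the transition state should be early.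

Now let us open the calculation. We locate a saddle point with a single imaginary frequency of 438i cm-1, and the path has a single stage.

We start at the contact between the two unsubstituted carbons, where the calculation has C3-C9 measuring 2.03 Å at the transition state. The forecast of 2.08 Å for C3-C9 proved 0.05 Å too long, which counts as a hit.

Then we go to the carbon with the chlorine, where the optimised structure has C5-C8 measuring 2.66 Å. On that contact, the forecast of 2.62 Å for C5-C8 proved 0.04 Å too short, which counts as a hit. On the product side, the ring has C3-C9 measuring 1.53 Å at the product end of the path and C5-C8 measuring 1.54 Å.

For the next question we fix our terms: by bond order is meant the Wiberg bond order in the IAO basis, by charge the IAO charge, at B3LYP-D3(BJ)/def2-SVP. At the two methylene ends we write -0.28 e on C3 at the reactant end of the path beside -0.24 e on C3 at the transition state. The other end of that contact has -0.24 e on C9 at the reactant end of the path beside -0.23 e on C9 at the transition state.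

How far have the bonds come? The new contacts carry C3-C9 with a bond order of 0.49 and C5-C8 with a bond order of 0.17. Along the chain of partner A we find C1-C5 with a bond order of 1.55, C6-C1 with a bond order of 1.34 and C3-C6 with a bond order of 1.43. In partner B there is C9-C8 with a bond order of 1.41. Put as progress, C3-C9 stands at 47% of its change in bond order, and C5-C8 stands at 17% of its change in bond order. On average the two forming bonds stand at 32% of their change in bond order. In the motion across the saddle point, C3-C9 makes up 88% of the stretching of the two forming bonds in the imaginary mode, and C5-C8 makes up 12% of the stretching of the two forming bonds in the imaginary mode. The calculation also yields a synchronicity of 0.53 at the transition state. Along the path C3-C9 changes before C5-C8. On the position of the saddle point along the path, the blind forecast that the transition state would be early holds: the transition state is early.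

Now the energies. Energies are given in electronic energy at ωB97M-V/def2-TZVP//B3LYP-D3(BJ)/def2-SVP in the gas phase and a barrier is counted from the separated molecules, unless something else is named. For the frontier orbitals of the pair, the gap from the HOMO of partner A to the LUMO of partner B at B3LYP-D3(BJ)/def2-SVP, 4.6 eV, is smaller than the gap from the HOMO of partner B to the LUMO of partner A at B3LYP-D3(BJ)/def2-SVP, 5.8 eV. The step as a whole comes to a -42.3 kcal/mol reaction energy between the separate, relaxed molecules of the two sides, in electronic energy at ωB97M-V/def2-TZVP//B3LYP-D3(BJ)/def2-SVP in the gas phase.

Does the medium touch the barrier? At B3LYP-D3(BJ)/def2-SVP, in electronic energy, the SMD (solvation model based on density) continuum model of acetonitrile in place of the gas phase moves the barrier, counted from the separated molecules, by 0.5 kcal/mol: the two values count as about the same. At B3LYP-D3(BJ)/def2-SVP, in electronic energy, the SMD (solvation model based on density) continuum model of toluene in place of the gas phase moves the barrier, counted from the separated molecules, by 0.1 kcal/mol: the two values count as about the same.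

Finally we come to the height of the climb, and on the geometries optimised at B3LYP-D3(BJ)/def2-SVP, the saddle point's and those of the minima on both sides, the barrier in electronic energy above the separated molecules in the gas phase comes to 10.1 kcal/mol at B3LYP-D3(BJ)/def2-SVP, 13.6 kcal/mol at M06-2X/6-31G(d), 8.6 kcal/mol at PBE0-D3(BJ)/def2-SVP, 18.7 kcal/mol at ωB97X-D/def2-TZVP and 18.1 kcal/mol at ωB97M-V/def2-TZVP. The blind forecast of 23.5 kcal/mol for the barrier in electronic energy above the separated molecules at ωB97M-V/def2-TZVP//B3LYP-D3(BJ)/def2-SVP in the gas phase proved 5.4 kcal/mol too high.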